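We have two reactions on the board, so let us begin with what the drawings give us. The first ylide is `[CH2-:1]/[N+:6](C)=[CH:3]/C(C)=O`, the second is `C=C/[CH:3]=[N+:6](/[CH2-:1])C`, and each meets the same alkene, `[CH2:4]=[CH:8][Se]C`. In both ylides N6 stands in the middle and carries a methyl group, C1 is a methylene end, and C3 is a carbon with one hydrogen and one further group. That further group is the one change: an acetyl group in the first drawing, a vinyl group in the second. In the alkene, C8 carries the selenium and C4 is the terminal methylene. Two bonds form, C3-C4 and C1-C8, and with N6 they close a five-membered ring. The change sits directly on an atom that takes on a new bond.

What might the group do? The forecaster reasoned that the acetyl group would draw density away from C3 and make the ylide electrophilic. It reasoned that the selenium would push density into the alkene and leave C4 the nucleophilic end, so that the two partners should pair well. The forecaster thought the vinyl group would give a more nucleophilic ylide, and it reasoned that such a ylide should pair weakly with this alkene. The forecaster concluded that the acetyl member would have the lower barrier, and it guessed a figure for the gap.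

Barriers are counted from the separated molecules; unless something else is named they are given in electronic energy, in the gas phase, at ωB97M-V/def2-TZVP//B3LYP-D3(BJ)/def2-SVP. The blind forecast that the acetyl member would have the lower barrier does not hold: the barrier in electronic energy above the separated molecules at ωB97M-V/def2-TZVP//B3LYP-D3(BJ)/def2-SVP in the gas phase for the vinyl member, -2.3 kcal/mol, is lower than that for the acetyl member, 2.9 kcal/mol. On the size of the gap, the blind forecast of 2.0 kcal/mol for the gap by which the acetyl member would lie below the other, both barriers taken in electronic energy above the separated molecules at ωB97M-V/def2-TZVP//B3LYP-D3(BJ)/def2-SVP in the gas phase, came out 7.2 kcal/mol too large. With the group on C3 changed, the barrier in electronic energy above the separated molecules at ωB97M-V/def2-TZVP//B3LYP-D3(BJ)/def2-SVP in the gas phase of the vinyl member lies 5.2 kcal/mol below that of the acetyl member.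

Now we turn to the two transition states and take the bonds one at a time, beginning at the carbon that carries the group. The charges are IAO charges and the bond orders are of Wiberg's kind, in the IAO basis, at B3LYP-D3(BJ)/def2-SVP. The new bond at C3 is C3-C4. C3-C4 stands at 26% of its change in bond order at the transition state of the acetyl member, and C3-C4 stands at 21% of its change in bond order at the transition state of the vinyl member. We cross now to the other end of the ylide and its new bond to the selenium-bearing carbon. There, the share of its change in bond order that C1-C8 has made at the transition state of the vinyl member, 23%, is smaller than that at the transition state of the acetyl member, 30%. How evenly do the two bonds go within each member? At the transition state of the acetyl member, C1-C8 and C3-C4 are about equally far along, and C1-C8 and C3-C4 are about equally far along at the transition state of the vinyl member. Where on the path does that put us? The transition state is early in both members. And where does the step end, once the ring is closed? The reaction energy in electronic energy between the separate, relaxed molecules of the two sides at ωB97M-V/def2-TZVP//B3LYP-D3(BJ)/def2-SVP in the gas phase for the acetyl member, -59.0 kcal/mol, is higher than that for the vinyl member, -69.5 kcal/mol.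

Let us go back to the transition states and read the charges on the reacting carbons. At the carbon that carries the group, the charge on C3 at the transition state of the vinyl member, -0.10 e, is more positive than that at the transition state of the acetyl member, -0.16 e. On the two carbons of the selenide, the two members are about the same in the charge on C4 and the charge on C8, all at the transition state. At the methylene end of the ylide, the charge on C1 at the transition state of the vinyl member, -0.26 e, is more negative than that at the transition state of the acetyl member, -0.21 e. Does the charge on C1 go along with the barrier in this pair?

In this pair the lower barrier in electronic energy above the separated molecules at ωB97M-V/def2-TZVP//B3LYP-D3(BJ)/def2-SVP in the gas phase goes with the more negative charge on C1 at the transition state.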